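`C[C:6](=[C:3]=O)[CH:2]=[C:7](C)C`

One bond has to be made: C7-C3 forms, and with it a ring closes. In the open chain `C[C:6](=[C:3]=O)[CH:2]=[C:7](C)C` the carbon C3 carries the oxygen and is doubly bonded to C6, C6 is singly bonded to C2, and C2 is doubly bonded to C7, the carbon with two methyl groups. In the product `C[C:6]1=[CH:2][C:7](C)(C)[C:3]1=O` the same four carbons make up a ring of four atoms.

What happens to the three bonds already present in the chain? As drawn, C6-C3 drops to a single bond, C6-C2 rises to a double bond, and C7-C2 drops to a single bond. No bond is broken outright, and the oxygen stays on C3 on both sides of the arrow. The methyl group on C6 and the two on C7 are carried along unchanged.

Three things are open. Where on the path does the transition state lie? Do the four changes come in one go or in separate stages? And how high is the climb?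

To follow a bond that does not yet exist in the drawing, a measure is needed: bond orders are Wiberg bond orders in the IAO basis. The energies need a convention as well: unless something else is named, an energy here is an electronic energy at B3LYP-D3(BJ)/def2-SVP in the gas phase, and a barrier is counted from the minimum at the reactant end of the path.

The place to look at the start is the gap between the two chain ends, C7 and C3. The calculation finds that 1% into the stretch of the path in which the bonds change, the electronic energy at B3LYP-D3(BJ)/def2-SVP in the gas phase stands at 17.3 kcal/mol above the minimum at the reactant end of the path; C7-C3 is 2.51 Å long (bond order 0.10).

Is the rearrangement of the chain split into separate episodes? According to the calculation, along the path the bonds change in one stage.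

Where does the new bond stand midway in its making? The calculation finds that C7-C3 reaches half of its change at 50% of the stretch of the path in which the bonds change.

Where is the top of the path? According to the calculation, the transition state lies at 44% of that stretch. As to its character, judged by how far the bond changes have come, the transition state is central.

Beyond the top, the thing to watch is again the distance between C7 and C3, now inside a ring that is closing. The calculation finds that 74% into the stretch of the path in which the bonds change, the electronic energy at B3LYP-D3(BJ)/def2-SVP in the gas phase stands at 19.5 kcal/mol above the minimum at the reactant end of the path; C7-C3 is 1.83 Å long (bond order 0.72).

How high, then, is the climb from the open chain to the four-membered ring of reacting atoms? For the path itself the calculation gives a barrier of 29.4 kcal/mol in electronic energy above the minimum at the reactant end of the path at B3LYP-D3(BJ)/def2-SVP in the gas phase. On the same geometries, the second method gives a barrier of 30.5 kcal/mol in electronic energy above the minimum at the reactant end of the path at ωB97M-V/def2-TZVP//B3LYP-D3(BJ)/def2-SVP in the gas phase.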